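The reaction under discussion is `[H]/N=[CH:6]\[N:4]=C.C=C(C)[CH2:8][OH:1]>>C=C(C)[CH:8]=[O:1].C=[NH:4].N=[CH2:6]`. The first partner, `C=C(C)[CH2:8][OH:1]`, carries a hydroxyl group, O1 with its hydrogen H1, on the carbon C8. That carbon also bears the hydrogen H8 and is joined to an alkene carbon that holds a methyl group and a terminal methylene. The second partner, `[H]/N=[CH:6]\[N:4]=C`, is an open chain in which C6 is doubly bonded to an outer nitrogen bearing a hydrogen and singly bonded to N4. N4 in turn is doubly bonded to a terminal methylene. As drawn, two hydrogens leave the alcohol. O1-H1 breaks and C8-H8 breaks, while H1-N4 forms and H8-C6 forms. The link C6-N4 breaks, so the chain ends as two molecules of `C=N`. The bond C8-O1 rises to a double bond, and the alcohol ends as `C=C(C)[CH:8]=[O:1]`. The reacting atoms O1, H1, N4, C6, H8 and C8 make up a ring of six atoms at the transition state.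

What would one expect from the drawings alone? The forecaster reasoned that C6-N4 would resist stretching until C6 had taken up enough of the incoming hydrogen. It therefore expected H8-C6 to change before C6-N4. The forecaster pictured a single saddle lying about midway in the position of the migrating H8, a central transition state. It expected the cleavage of C6-N4 to come as a second stage beyond that saddle, so that the path would run in two stages. On the height, the forecaster argued that breaking a single bond within a conjugated unit and moving two hydrogens should be costly. It also thought that falling apart into three closed-shell molecules should keep the cost within bounds.

Two conventions are needed for what comes next. Throughout, by bond order is meant the Wiberg bond order in the IAO basis. As for energies, unless something else is named, an energy here is an electronic energy at B3LYP-D3(BJ)/def2-SVP in the gas phase, and a barrier is counted from the complex of the two partners.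

The place to look at is the top of the path, where the two hydrogens stand between their old and new partners and C6-N4 can be set beside them. There, 35% into the stretch of the path in which the bonds change, the electronic energy at B3LYP-D3(BJ)/def2-SVP in the gas phase stands at 53.3 kcal/mol above the complex of the two partners; H8-C6 is 1.28 Å long (bond order 0.56), H1-N4 is 1.12 Å long (0.64), C8-H8 is 1.53 Å long (0.31), O1-H1 is 1.43 Å long (0.24), C6-N4 is 1.51 Å long (0.85). On the location of the saddle, the blind forecast that the transition state would be central holds: judged by how far the bond changes have come, the transition state is central.

How do the two hydrogen transfers relate to one another? In the calculation, along the path H1-N4 and H8-C6 change together, and along the path O1-H1 and C8-H8 change together. The link between the two imine parts is the remaining bond to place. The blind forecast that H8-C6 would change before C6-N4 along the path holds: along the path C6-N4 lags behind H8-C6. Regarding the form of the path as a whole, the forecast that the path would run in two stages does not hold: the path runs in one stage.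

The product end of the stretch is worth a look for the separation of C6 and N4 and for the energy that remains. The computed path shows that 99% into the stretch of the path in which the bonds change, the electronic energy at B3LYP-D3(BJ)/def2-SVP in the gas phase stands at 29.8 kcal/mol above the complex of the two partners; H8-C6 is 1.10 Å long (bond order 0.91), H1-N4 is 1.02 Å long (0.88), C8-H8 is 2.07 Å long (0.03), O1-H1 is 2.08 Å long (0.02), C6-N4 is 2.16 Å long (0.18).

There remains the height of the saddle. The path's own level yields a 53.3 kcal/mol barrier in electronic energy above the complex of the two partners at B3LYP-D3(BJ)/def2-SVP in the gas phase. A single-point evaluation on the same geometry gives a 62.9 kcal/mol barrier in electronic energy above the complex of the two partners at ωB97M-V/def2-TZVP//B3LYP-D3(BJ)/def2-SVP in the gas phase. Against the first of these values, the blind forecast of 35.0 kcal/mol for the barrier in electronic energy above the complex of the two partners at B3LYP-D3(BJ)/def2-SVP in the gas phase was 18.3 kcal/mol too low.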